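`[CH2:8]=[N+:6]=[N-:1].Fc1c(F)c(F)c(C[C:7]#[CH:3])c(F)c1F`

The ring in which the bonds change has five reacting atoms at the saddle point, C8, N6, N1, C3 and C7, and the step that passes through it is drawn as `[CH2:8]=[N+:6]=[N-:1].Fc1c(F)c(F)c(C[C:7]#[CH:3])c(F)c1F>>Fc1c(F)c(F)c(C[C:7]2=[CH:3][N:1]=[N:6][CH2:8]2)c(F)c1F`. The step drawn here, read from left to right, is a 1,3-dipolar cycloaddition of a diazo compound to an alkyne. On the left, C8 is the carbon end of the diazo unit, N6 is its central nitrogen with the formal positive charge, and N1 is its terminal nitrogen with the formal negative charge. In the second molecule, C3 is the terminal alkyne carbon and holds a hydrogen, while C7 bears the methylene group that links the triple bond to the pentafluorophenyl ring. Reading across the arrow, C8-C7 and N1-C3 are the two new bonds. C8-N6 drops to a single bond. C7-C3, a triple bond on the left, stands as a double bond on the right.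

The saddle point and the minima on both sides were optimised at B3LYP-D3(BJ)/def2-SVP in the gas phase, and each further level is a single point on those geometries. How high is the barrier to this saddle point, and what does each further level do to that number? Energies are given in electronic energy at B3LYP-D3(BJ)/def2-SVP in the gas phase and a barrier is counted from the separated molecules, unless something else is named.

The shifts come first, one functional after another. Keeping the basis set and changing the functional, in electronic energy in the gas phase, the change from B3LYP-D3(BJ)/def2-SVP to PBE0-D3(BJ)/def2-SVP//B3LYP-D3(BJ)/def2-SVP moves the barrier, counted from the separated molecules, by 0.8 kcal/mol: the two values count as about the same. Keeping that functional and changing the basis set, in electronic energy in the gas phase, the change from B3LYP-D3(BJ)/def2-SVP to PBE0-D3(BJ)/def2-TZVP//B3LYP-D3(BJ)/def2-SVP moves the barrier, counted from the separated molecules, by 0.6 kcal/mol: the two values count as about the same. A third functional comes next, with a basis set of its own: in electronic energy in the gas phase, the change from B3LYP-D3(BJ)/def2-SVP to M06-2X/6-311+G(d,p)//B3LYP-D3(BJ)/def2-SVP raises the barrier, counted from the separated molecules, by 2.7 kcal/mol. The fourth functional uses the basis set of the second single point: in electronic energy in the gas phase, the change from B3LYP-D3(BJ)/def2-SVP to ωB97X-D/def2-TZVP//B3LYP-D3(BJ)/def2-SVP raises the barrier, counted from the separated molecules, by 5.1 kcal/mol. The fifth functional shares that basis set: in electronic energy in the gas phase, the change from B3LYP-D3(BJ)/def2-SVP to ωB97M-V/def2-TZVP//B3LYP-D3(BJ)/def2-SVP raises the barrier, counted from the separated molecules, by 3.2 kcal/mol.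

The barriers themselves stand in the same order of levels, opened by the geometry's own. In the calculation, that level gives a 13.4 kcal/mol barrier above the separated molecules, in electronic energy at B3LYP-D3(BJ)/def2-SVP in the gas phase. The first single point has a 12.6 kcal/mol barrier above the separated molecules, in electronic energy at PBE0-D3(BJ)/def2-SVP//B3LYP-D3(BJ)/def2-SVP in the gas phase. The second has a 14.0 kcal/mol barrier above the separated molecules, in electronic energy at PBE0-D3(BJ)/def2-TZVP//B3LYP-D3(BJ)/def2-SVP in the gas phase. The third has a 16.1 kcal/mol barrier above the separated molecules, in electronic energy at M06-2X/6-311+G(d,p)//B3LYP-D3(BJ)/def2-SVP in the gas phase. The fourth has an 18.5 kcal/mol barrier above the separated molecules, in electronic energy at ωB97X-D/def2-TZVP//B3LYP-D3(BJ)/def2-SVP in the gas phase. The fifth has a 16.6 kcal/mol barrier above the separated molecules, in electronic energy at ωB97M-V/def2-TZVP//B3LYP-D3(BJ)/def2-SVP in the gas phase.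

What energy separates the two sides of the drawn step? The geometry's own level gives a reaction energy of -55.8 kcal/mol between the separate, relaxed molecules of the two sides, in electronic energy at B3LYP-D3(BJ)/def2-SVP in the gas phase. The first single point has a reaction energy of -64.7 kcal/mol between the separate, relaxed molecules of the two sides, in electronic energy at PBE0-D3(BJ)/def2-SVP//B3LYP-D3(BJ)/def2-SVP in the gas phase. The second has a reaction energy of -61.1 kcal/mol between the separate, relaxed molecules of the two sides, in electronic energy at PBE0-D3(BJ)/def2-TZVP//B3LYP-D3(BJ)/def2-SVP in the gas phase. The third has a reaction energy of -55.1 kcal/mol between the separate, relaxed molecules of the two sides, in electronic energy at M06-2X/6-311+G(d,p)//B3LYP-D3(BJ)/def2-SVP in the gas phase. The fourth has a reaction energy of -56.6 kcal/mol between the separate, relaxed molecules of the two sides, in electronic energy at ωB97X-D/def2-TZVP//B3LYP-D3(BJ)/def2-SVP in the gas phase. The fifth has a reaction energy of -57.3 kcal/mol between the separate, relaxed molecules of the two sides, in electronic energy at ωB97M-V/def2-TZVP//B3LYP-D3(BJ)/def2-SVP in the gas phase.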